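Which groups sit at the reacting atoms in `Br[C:6]#[N+:3][O-:1].C[C:7](c1ncco1)=[O:4]>>C[C@@:7]1(c2ncco2)[O:1][N:3]=[C:6](Br)[O:4]1`? Bromine is bonded to C6, the carbon of the nitrile oxide. C6 is triple-bonded to N3, and N3 is bonded to O1, with a formal positive charge on N3 and a formal negative charge on O1. In the ketone, C7 is the carbonyl carbon and O4 the carbonyl oxygen. C7 bears a methyl group and an oxazole ring, attached through the ring carbon that lies between the oxazole nitrogen and oxygen.

As drawn, from left to right, this step is a 1,3-dipolar cycloaddition of a nitrile oxide to a carbonyl group.

Which bonds change between these atoms? Two bonds form: C6-O4 forms between the carbon of the nitrile oxide and the carbonyl oxygen, and O1-C7 forms between the oxygen of the nitrile oxide and the carbonyl carbon. O4-C7 drops to a single bond. C6-N3 drops from a triple to a double bond.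

What does the product carry at these atoms? Its new ring runs C7, O1, N3, C6, O4 and back to C7, with no formal charge on N3 or O1. C6 bears bromine, and C7 bears the methyl group, the oxazole ring, O1 and O4, with one configuration drawn at C7.

Barriers are heights above the separated molecules; the level is B3LYP-D3(BJ)/def2-SVP throughout, and the kind of energy is electronic; every structure stays as optimised in the gas phase; a solvent model changes the energy alone. The barrier of this step is 8.9 kcal/mol in the gas phase, 10.6 kcal/mol in a conductor-like polarizable continuum model of toluene, a shift of +1.7 kcal/mol with the change of medium. Taking the 72 counted steps of the class together, the barrier shifts by a median of +1.5 kcal/mol, in eight of ten steps by +1.2 kcal/mol to +1.9 kcal/mol; this step, itself counted, lies within that span. Turning to a further step of this class, the estimate of the barrier in the conductor-like model of toluene is the value in the gas phase plus 1.5 kcal/mol, the margin being 0.4 kcal/mol, the span's greatest distance from the median; the margin takes up the spread of the shift: how near a continuum model comes to a real solvent is another matter. With this step's own numbers the rule reads 8.9 kcal/mol plus 1.5 kcal/mol, or 10.4 kcal/mol; the calculation in the conductor-like model of toluene gives 10.6 kcal/mol, so that 0.2 kcal/mol lies between the two, inside the margin; had nothing been added, 1.7 kcal/mol would lie between the two.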